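Start with what sits on and next to the reacting atoms in the reaction as drawn: `CC(=O)N(C)[C@@H:8](C)[C:6](=O)[CH:2]=[N+:3]=[N-:1]>>CC(=O)N(C)[C@@H:8](C)[CH:2]=[C:6]=O.[N:3]#[N:1]`. As drawn, from left to right, this step is a Wolff rearrangement.

Read the reactant from its right-hand end and you meet three atoms in a row: C2, N3 and N1. This is a diazo group. N3 carries the formal positive charge and N1 the formal negative charge, while C2 is doubly bonded to N3 and bears one hydrogen. What is C2 attached to on its other side? To C6, a ketone carbon, which holds its oxygen by a double bond and has C8 as its third neighbour. And what sits on C8? Four different groups: one hydrogen, a methyl group, C6, and a nitrogen that bears a methyl group and an acetyl group. C8 is a stereocentre, drawn with a defined configuration. The bonds within the acetyl group and around its nitrogen read the same on both sides of the arrow.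

Which bonds change, then? Compare the two sides and count them off. C8-C6 breaks and C8-C2 forms: C8, with its three other groups, passes from C6 to the neighbouring carbon C2. C2-N3 breaks as well, and N3 and N1 leave as a separate molecule, in which N3-N1 rises to a triple bond. C6-C2 rises to a double bond. What stands on the right? A ketene, with C6 bearing its oxygen and C2 bearing its hydrogen and C8, and beside it neutral dinitrogen.

Electronic energies in the gas phase, barriers from the reactant at its lowest located minimum; both levels on geometries from B3LYP-D3(BJ)/def2-SVP. From B3LYP-D3(BJ)/def2-SVP to ωB97M-V/def2-TZVP this step's barrier goes from 44.3 kcal/mol to 37.0 kcal/mol: by -7.3 kcal/mol. Over 103 steps of the class, computed alike, that change has a median of -10.2 kcal/mol; its middle eight tenths run from -11.1 kcal/mol to -8.2 kcal/mol: this step lies over the upper end of that span. What to allow for on a next step of this class computed alike: 2.0 kcal/mol around the barrier at B3LYP-D3(BJ)/def2-SVP with the class's median added, as in eight of ten or more of these steps. For this step the sum did not come within the allowance: 34.1 kcal/mol, 2.9 kcal/mol from its barrier at ωB97M-V/def2-TZVP; with nothing added the two barriers lie 7.3 kcal/mol apart; this step is itself among the 103 steps counted.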